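The comparison concerns two methyl ketones, `COC(=O)OC[C:9](C)=[O:1]` and `COC(C[C:9](C)=[O:1])OC`, each paired with ethanol, `CCO`. In both ketones the carbonyl carbon C9 carries a methyl group and a methylene group. The varied group sits on that methylene: the methoxycarbonyloxy member has a carbonate oxygen bonded there, and the dimethoxymethyl member has a carbon bearing two methoxy groups. Neither group stands on a reacting atom; each stands one atom away from C9. The reaction of the methoxycarbonyloxy member is drawn as `C[CH2:5][OH:2].COC(=O)OC[C:9](C)=[O:1]>>C[CH:5]=[O:2].COC(=O)OC[C@H:9](C)[OH:1]`. H5-C9 and H2-O1 form, H5-C5 and O2-H2 break, and the products are `CC=O` and the alcohol `COC(=O)OC[C@H](C)O`.

From the structures one would expect the barrier to hang mainly on how electrophilic C9 is and on how well O1 accommodates the negative charge developing there. Pulling electron density away from these atoms should lower that barrier, and feeding density in should raise it. The oxygen on the methylene of the methoxycarbonyloxy member was expected to act as a strong inductive acceptor, and the carbonate should make it even less donating. In the dimethoxymethyl member the inductive pull reaching C9 was expected to be diluted by the extra carbon. The forecaster concluded that the methoxycarbonyloxy member would have the lower barrier, and it also guessed a value for the gap.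

Unless the sentence names something else, read every energy as electronic energy at ωB97M-V/def2-TZVP on geometries from B3LYP-D3(BJ)/def2-SVP in the gas phase and every barrier as measured from the separated molecules. The blind forecast that the methoxycarbonyloxy member would have the lower barrier holds: the barrier in electronic energy above the separated molecules at ωB97M-V/def2-TZVP//B3LYP-D3(BJ)/def2-SVP in the gas phase for the methoxycarbonyloxy member, 28.9 kcal/mol, is lower than that for the dimethoxymethyl member, 30.5 kcal/mol. On the size of the gap, the blind forecast of 2.0 kcal/mol for the gap by which the methoxycarbonyloxy member would lie below the other, both barriers taken in electronic energy above the separated molecules at ωB97M-V/def2-TZVP//B3LYP-D3(BJ)/def2-SVP in the gas phase, came out 0.4 kcal/mol too large, which counts as a hit. In the calculation, the barrier in electronic energy above the separated molecules at ωB97M-V/def2-TZVP//B3LYP-D3(BJ)/def2-SVP in the gas phase of the dimethoxymethyl member lies 1.6 kcal/mol above that of the methoxycarbonyloxy member.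

For the transition states, by bond order is meant the Wiberg bond order in the IAO basis, by charge the IAO charge, at B3LYP-D3(BJ)/def2-SVP. The methylene bearing the varied group is joined to C9, and H5-C9 is the bond that forms on that carbon. For the hydrogen H5, at the transition state of the dimethoxymethyl member, H5-C5 and H5-C9 are about equally far along. The carbonyl oxygen O1 takes H2 from O2. H2-O1 and H5-C9 are about equally far along at the transition state of the dimethoxymethyl member, and O2-H2 and H5-C9 are about equally far along at the transition state of the dimethoxymethyl member. For the methoxycarbonyloxy member, at the transition state of the methoxycarbonyloxy member, H5-C9, H2-O1, H5-C5 and O2-H2 are about equally far along. As for the position along the path, the transition state is central in both members. Across the pair, the two members are about the same in the share of its change in bond order that H5-C9 has made, the share of its change in bond order that H2-O1 has made, the share of its change in bond order that H5-C5 has made, the share of its change in bond order that O2-H2 has made, the charge on H5, the charge on C5, the charge on O2, the charge on H2, the charge on C9 and the charge on O1, all at the transition state.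

Where the step ends, the reaction energy in electronic energy between the separate, relaxed molecules of the two sides at ωB97M-V/def2-TZVP//B3LYP-D3(BJ)/def2-SVP in the gas phase for the dimethoxymethyl member, 1.9 kcal/mol, is higher than that for the methoxycarbonyloxy member, -0.1 kcal/mol. Finally, the barrier in electronic energy above the separated molecules at B3LYP-D3(BJ)/def2-SVP in the gas phase for the dimethoxymethyl member, 21.6 kcal/mol, is higher than that for the methoxycarbonyloxy member, 20.1 kcal/mol.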